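Student: How does `C[CH:4](C)[c:3]1[n:9][o:8][c:1](=O)[o:7]1` fall apart into `CC(C)N=C=O` and `O=C=O`, and how high is the barrier on the way?

Tutor: Start with what you can read off the drawing. The ring has five atoms: C3, N9, O8, C1 and O7. An isopropyl group sits on C3, attached through its central carbon C4. The ring neighbours of C3 are N9 and O7. N9 is bonded to O8, and both O8 and O7 sit on C1, which also carries a carbonyl oxygen outside the ring. So C1 holds three oxygens.

Now compare the two ends. In the isocyanate product the isopropyl group stands on N9, N9 is joined to C3, and C3 is joined to O7. The other product holds C1 with O8 and the former carbonyl oxygen. That gives you the list of bonds. C4-N9 forms, while C4-C3, N9-O8 and C1-O7 break, so one bond forms and three break. C3-O7 gains double-bond character, and so does O8-C1. All of this belongs to a single reaction step.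

Here is what a forecaster expected from these structures alone, with no numbers in hand. The forecaster reasoned that N9-O8 would be the weakest link in the ring, a single bond between two electronegative atoms. The forecaster expected N9-O8 to stretch first and to lead the approach to the transition state. Once O8 had left nitrogen, the atoms around C1 should straighten towards carbon dioxide, and that should push C1-O7 to break. Nitrogen would then be short of electrons, and the isopropyl group would slide from C3 to N9 to fill the gap. The forecaster expected the cleavage of C1-O7, the cleavage of C4-C3 and the formation of C4-N9 to come after the saddle point. The path would then run in two stages: a nitrogen-oxygen cleavage that sets the rate, then a fast migratory loss of carbon dioxide. The forecaster argued that a saddle point governed by partial cleavage of one bond should lie early on the overall coordinate. The forecaster thought that the developing carbon dioxide and the isopropyl group would moderate the cost of breaking N9-O8. That moderated cost should set the barrier.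

Now walk along the path with the calculation. Two conventions come with it. Unless something else is named, an energy here is an electronic energy at B3LYP-D3(BJ)/def2-SVP in the gas phase, and a barrier is counted from the minimum at the reactant end of the path. Bond orders are Wiberg bond orders in the IAO basis.

Here is a point to study. Watch the distance between C4 and N9 and the three bonds that must break. 24% into the stretch of the path in which the bonds change, the electronic energy at B3LYP-D3(BJ)/def2-SVP in the gas phase stands at 32.6 kcal/mol above the minimum at the reactant end of the path; C4-N9 is 2.31 Å long (bond order 0.05), C4-C3 is 1.54 Å long (0.89), N9-O8 is 1.75 Å long (0.61), C1-O7 is 1.96 Å long (0.37).

Where along the path is the top, and how high does it stand? The transition state lies at 37% of the stretch of the path in which the bonds change. C1-O7 is already largely broken before then, so the forecaster's guess that its cleavage would come after the saddle point does not hold. At that saddle point the calculation finds a barrier in electronic energy above the minimum at the reactant end of the path at B3LYP-D3(BJ)/def2-SVP in the gas phase that comes to 37.1 kcal/mol. Beside it stands a barrier in electronic energy above the minimum at the reactant end of the path at ωB97M-V/def2-TZVP//B3LYP-D3(BJ)/def2-SVP in the gas phase that comes to 41.1 kcal/mol. The blind forecast of 32.0 kcal/mol for the barrier in electronic energy above the minimum at the reactant end of the path at B3LYP-D3(BJ)/def2-SVP in the gas phase was 5.1 kcal/mol too low. As for its position, the blind forecast that the transition state would be early does not hold: judged by how far the bond changes have come, the transition state is central.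

Now ask about the sequence of the bonds. The new bond C4-N9 is the one to compare with N9-O8, and C4-C3 is the one to compare with C1-O7. In the calculation, along the path N9-O8 changes before C4-N9, and along the path C1-O7 changes before C4-C3. That leaves the pair N9-O8 and C1-O7. The blind forecast that N9-O8 would change before C1-O7 along the path has the numbers leaning against it: at the point before the saddle they put C1-O7 ahead, though not by enough on every measure for a firm call.

Go on towards the product end, and read the same four bonds again. 75% into the stretch of the path in which the bonds change, the electronic energy at B3LYP-D3(BJ)/def2-SVP in the gas phase stands at 6.5 kcal/mol above the minimum at the reactant end of the path; C4-N9 is 1.85 Å long (bond order 0.59), C4-C3 is 1.93 Å long (0.23), N9-O8 is 2.53 Å long (0.00), C1-O7 is 2.52 Å long (0.02). On the shape of the path, the blind forecast that the path would run in two stages does not hold: along the path the bonds change in one stage.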